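Notes on one swap at nitrogen. Start with the drawing: `[CH3:8][OH:1].Fc1ccccc1[N:4]=[CH2:7]>>[CH2:8]=[O:1].Fc1ccccc1[NH:4][CH3:7]`. Here methanol, `[CH3:8][OH:1]`, meets `Fc1ccccc1[N:4]=[CH2:7]`, and the group on N4 is 2-fluorophenyl. The other member swaps that group for cyclobutyl: `C1CC([N:4]=[CH2:7])C1`. Methanol is the same in both. Reading the drawing, H8 leaves C8 for C7 and H1 leaves O1 for N4. H8-C7 and H1-N4 form, H8-C8 and O1-H1 break, C8-O1 rises to a double bond and C7-N4 drops to a single bond. The varied group sits directly on N4, an atom that takes a new bond to the former H1, and one atom away from C7, the atom that takes H8. The fluorine sits on the ring carbon next to the one bearing N4. The cyclobutyl group has a four-membered ring.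

The forecaster reasoned that the move of H8 onto C7 would govern the barrier. It reasoned that an aryl group on N4 would make C7 a better acceptor for that hydrogen. The ortho fluorine was expected to add inductive withdrawal. The forecaster expected the loss of basicity at N4 to matter less. It thought a cyclobutyl group would donate density to nitrogen and leave C7 a poorer acceptor. The forecaster concluded that the 2-fluorophenyl member would have the lower barrier and expected a definite size for the gap.

Barriers are counted from the separated molecules; unless something else is named they are given in electronic energy, in the gas phase, at ωB97M-V/def2-TZVP//B3LYP-D3(BJ)/def2-SVP. On the direction of the effect, the blind forecast that the 2-fluorophenyl member would have the lower barrier holds: the barrier in electronic energy above the separated molecules at ωB97M-V/def2-TZVP//B3LYP-D3(BJ)/def2-SVP in the gas phase for the 2-fluorophenyl member, 28.1 kcal/mol, is lower than that for the cyclobutyl member, 29.3 kcal/mol. As for the size, the blind forecast of 2.5 kcal/mol for the gap by which the 2-fluorophenyl member would lie below the other, both barriers taken in electronic energy above the separated molecules at ωB97M-V/def2-TZVP//B3LYP-D3(BJ)/def2-SVP in the gas phase, came out 1.3 kcal/mol too large, which counts as a hit. Going from one member to the other, the barrier in electronic energy above the separated molecules at ωB97M-V/def2-TZVP//B3LYP-D3(BJ)/def2-SVP in the gas phase of the cyclobutyl member lies 1.2 kcal/mol above that of the 2-fluorophenyl member.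

Now the saddle points themselves. For talk of bond progress, charges are IAO charges and bond orders are Wiberg bond orders in the IAO basis, at B3LYP-D3(BJ)/def2-SVP. The transition state is central in both members. The computed geometry has lengths of 1.51 Å for H8-C7 and 1.16 Å for H1-N4 and 1.28 Å for H8-C8 and 1.33 Å for O1-H1 at the transition state of the 2-fluorophenyl member, and beside it stand lengths of 1.54 Å for H8-C7 and 1.14 Å for H1-N4 and 1.27 Å for H8-C8 and 1.38 Å for O1-H1 at the transition state of the cyclobutyl member.

The varied group stands on N4. The next bond to ask about is O1-H1, the one giving up H1 to that nitrogen. In the calculation, O1-H1 at the transition state of the cyclobutyl member, 1.38 Å, is longer than that bond at the transition state of the 2-fluorophenyl member, 1.33 Å. The two members are about the same in the H1-N4 distance, the H8-C8 distance, the charge on H8, the charge on C8, the charge on O1, the charge on H1, the charge on C7 and the charge on N4, all at the transition state.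

Then each member on its own terms, bond against bond. Around the two hydrogens, at the transition state of the 2-fluorophenyl member, O1-H1 and H1-N4 are about equally far along, and H8-C8 and H8-C7 are about equally far along at the transition state of the 2-fluorophenyl member. On the cyclobutyl side, at the transition state of the cyclobutyl member, O1-H1 and H1-N4 are about equally far along, and H8-C8 and H8-C7 are about equally far along at the transition state of the cyclobutyl member. Setting the oxygen end against the carbon end, at the transition state of the 2-fluorophenyl member, H8-C7 is less advanced than O1-H1, and at the transition state of the cyclobutyl member, H8-C7 is less advanced than O1-H1.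

Next, where the step ends, with formaldehyde and the secondary amine apart. Here the reaction energy in electronic energy between the separate, relaxed molecules of the two sides at ωB97M-V/def2-TZVP//B3LYP-D3(BJ)/def2-SVP in the gas phase for the 2-fluorophenyl member, -8.5 kcal/mol, is lower than that for the cyclobutyl member, -2.9 kcal/mol.

One more pair of barriers goes in these notes. The barrier in electronic energy above the separated molecules at B3LYP-D3(BJ)/def2-SVP in the gas phase for the 2-fluorophenyl member, 16.8 kcal/mol, and that for the cyclobutyl member, 17.7 kcal/mol, are about the same.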